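I start from the bonds in `C/[CH:1]=[CH:8]\[CH:5]=[CH2:2].C/[N:4]=[CH:3]/C1CC1>>C[C@H:1]1[CH:8]=[CH:5][CH2:2][C@H:3](C2CC2)[N:4]1C`: C2-C3 forms and C1-N4 forms. C3-N4 drops to a single bond. C2-C5 drops to a single bond. C8-C1 drops to a single bond. C5-C8 rises to a double bond. The step drawn here, read from left to right, is a hetero-Diels-Alder reaction of a diene with a heterodienophile.

I read the atoms one by one. C2 is the methylene end of the diene. C1 is its other end, and it carries a methyl group. C8 and C5 are the inner carbons. On the other partner, C3 carries the cyclopropyl group and N4 carries a methyl group. In the drawn product the ring runs through C1, C8, C5, C2, C3 and N4, so it has six members. N4 ends up in that ring between C1 and C3. At the transition state the reacting atoms form a ring of six atoms, and the shape is endo, with cyclopropyl as the reference group.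

Now my questions. How high is the barrier of this step? What do I mean by that word? One saddle point can carry several kinds of energy. Does the height stay where it is when I change the kind? Which way does each correction go, and how far?

I fix my terms: the level is ωB97M-V/def2-TZVP//B3LYP-D3(BJ)/def2-SVP in the gas phase, the energies are given in electronic energy and a barrier is counted from the separated molecules, unless something else is named. On those terms the calculation gives the step a barrier of 36.2 kcal/mol at ωB97M-V/def2-TZVP//B3LYP-D3(BJ)/def2-SVP in the gas phase, in electronic energy, above the separated molecules. That is my starting value. I move one term at a time.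

Zero-point energy is the vibrational energy that a molecule keeps even in its lowest vibrational state. With that term in, the step has a barrier of 38.2 kcal/mol at ωB97M-V/def2-TZVP//B3LYP-D3(BJ)/def2-SVP in the gas phase, in electronic energy with zero-point energy, above the separated molecules.

Enthalpy is the next kind on my way. Here I read a barrier of 37.1 kcal/mol at ωB97M-V/def2-TZVP//B3LYP-D3(BJ)/def2-SVP in the gas phase, in enthalpy, above the separated molecules. The barrier, counted from the separated molecules, moves by 0.9 kcal/mol when enthalpy takes the place of electronic energy at B3LYP-D3(BJ)/def2-SVP in the gas phase: the two values count as about the same.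

Free energy comes next, and I take the harmonic treatment of the vibrations. The step then has a barrier of 52.2 kcal/mol at ωB97M-V/def2-TZVP//B3LYP-D3(BJ)/def2-SVP in the gas phase, in free energy (harmonic, 1 atm), above the separated molecules. The barrier, counted from the separated molecules, rises by 16.0 kcal/mol when free energy (harmonic, 1 atm) takes the place of electronic energy at B3LYP-D3(BJ)/def2-SVP in the gas phase.

The low modes are my next choice. Treated after Grimme, they give a barrier of 52.5 kcal/mol at ωB97M-V/def2-TZVP//B3LYP-D3(BJ)/def2-SVP in the gas phase, in free energy (low modes after Grimme, 1 atm), above the separated molecules.

One setting is left: the standard state. I change it and keep the harmonic treatment. That gives a barrier of 50.3 kcal/mol at ωB97M-V/def2-TZVP//B3LYP-D3(BJ)/def2-SVP in the gas phase, in free energy (harmonic, 1 M), above the separated molecules. I change it with the low modes after Grimme as well, and I land on a barrier of 50.6 kcal/mol at ωB97M-V/def2-TZVP//B3LYP-D3(BJ)/def2-SVP in the gas phase, in free energy (low modes after Grimme, 1 M), above the separated molecules.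

Where does the step lead? I turn to the two ends of the path. The path shows a reaction energy of -26.2 kcal/mol at B3LYP-D3(BJ)/def2-SVP in the gas phase, in electronic energy, between the minima at the two ends of the path. The step also has a reaction energy of -29.3 kcal/mol at ωB97M-V/def2-TZVP//B3LYP-D3(BJ)/def2-SVP in the gas phase, in electronic energy, between the minima at the two ends of the path.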